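At the reactant end of the path two separate molecules lie side by side, and every bond is still as drawn. The first is the enone `FC(F)(F)[C:7]([CH:6]=[CH2:3])=[O:1]`. Its carbonyl carbon C7 bears the trifluoromethyl group, is doubly bonded to O1 and is singly bonded to C6, which in turn is doubly bonded to the terminal methylene carbon C3. The chain O1, C7, C6, C3 is thus a run of four atoms with alternating double and single bonds. The second molecule is the cyclic enol ether `C1C[CH:2]=[CH:9]O1`, a ring of five atoms in which C2 and C9 share a double bond and C9 is attached to the ring oxygen. The product is `FC(F)(F)[C:7]1=[CH:6][CH2:3][C@@H:9]2OCC[C@@H:2]2[O:1]1`, in which a new ring of six atoms is fused to the ring of five along C9-C2.

Reading product against reactants gives the list of changes. C3-C9 forms and O1-C2 forms. C6-C7 rises to a double bond. C3-C6 drops to a single bond, C7-O1 drops to a single bond, and C9-C2 drops to a single bond. The reacting atoms form a ring of six atoms at the transition state, and its shape is endo. The carbon of the enol ether that carries the ring oxygen ends up bonded to carbon, and its neighbour ends up bonded to the carbonyl oxygen.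

Several things are open. How high is the barrier? Where on the path does the transition state lie? Does the path pass through one stage or through several? How far has each of the two new bonds come at a given point?

Two conventions are needed for the answers. For the energies, barriers are counted from the complex of the two partners; unless something else is named they are given in electronic energy, in the gas phase, at B3LYP-D3(BJ)/def2-SVP. For the bonds, by bond order is meant the Wiberg bond order in the IAO basis.

The place to look on the way up is the pair of gaps between the two molecules, one between two carbons and one between oxygen and carbon. In the calculation, at 24% of the stretch of the path in which the bonds change the electronic energy at B3LYP-D3(BJ)/def2-SVP in the gas phase is 14.3 kcal/mol above the complex of the two partners, with C3-C9 at 2.36 Å (bond order 0.16), O1-C2 at 2.37 Å (0.11).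

Next comes the top of the profile. The computed path has a 19.6 kcal/mol barrier in electronic energy above the complex of the two partners at B3LYP-D3(BJ)/def2-SVP in the gas phase. A single-point energy on the same geometry gives a 25.2 kcal/mol barrier in electronic energy above the complex of the two partners at ωB97M-V/def2-TZVP//B3LYP-D3(BJ)/def2-SVP in the gas phase. As for its position, the transition state lies at 46% of the stretch of the path in which the bonds change, and judged by how far the bond changes have come, the transition state is early.

The two new bonds can each be followed to the midpoint of its change. For the carbon-carbon contact, C3-C9 is half changed at 49% of the stretch of the path in which the bonds change; for the oxygen-carbon contact, O1-C2 is half changed at 59% of that stretch. On the course as a whole, along the path the bonds change in one stage.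

What remains is the product end, where the same two distances are to be read again, now as bonds of the new ring. There, at 99% of the stretch of the path in which the bonds change the electronic energy at B3LYP-D3(BJ)/def2-SVP in the gas phase is 18.2 kcal/mol below the complex of the two partners, with C3-C9 at 1.56 Å (bond order 0.96), O1-C2 at 1.58 Å (0.85).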